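Let us begin with what stands on the reacting atoms as drawn, with the 4-methylphenyl member on the board: `[CH2:9]=[N+:5]=[N-:6].Cc1ccc(C[C:7]#[CH:3])cc1>>Cc1ccc(C[C:7]2=[CH:3][N:6]=[N:5][CH2:9]2)cc1`. C9 bears two hydrogens, N5 and N6 bear no hydrogen at all, and C3 bears one hydrogen. C7 carries a methylene linker, and that linker carries the ring. All ten members share the partner `[CH2:9]=[N+:5]=[N-:6]` and the same change. Two bonds form, C9-C7 and N6-C3, and the reacting atoms C9, N5, N6, C3 and C7 make up a ring of five atoms at the transition state. C9-N5 drops to a single bond. In the product `Cc1ccc(C[C:7]2=[CH:3][N:6]=[N:5][CH2:9]2)cc1` we see C7 and C3 joined by a double bond, and N5 and N6 joined by a double bond as well.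

What differs between the members lies at the other end of the linker. The ring carbon that bears the linker stands two bonds from C7, and the variation begins there. We can sort the members into groups as drawn. Four have a group on the ring carbon opposite the linker: 4-methylphenyl, 4-nitrophenyl, 4-bromophenyl and 4-fluorophenyl. Two have a halogen on the neighbouring ring carbon, `C#CCc1ccccc1Cl` with chlorine and `C#CCc1ccccc1F` with fluorine. Two have a group one ring carbon out from there, 3-methoxyphenyl and 3-chlorophenyl. The last two have a different ring altogether. In `C#CCc1cccnc1` a ring of six atoms holds a nitrogen, with one carbon between it and the carbon bearing the linker. In `C#CCc1ncco1` a ring of five atoms holds an oxygen and a nitrogen, and both are bonded directly to the carbon bearing the linker.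

So we have some open questions. How high is the climb to the transition state in each member? Do the groups we just drew stand apart in that climb? And which other quantity changes from member to member along with it?

We write one line across the top of the board: the setting, unless another is named: electronic energy, ωB97M-V/def2-TZVP//B3LYP-D3(BJ)/def2-SVP, the gas phase, with a barrier measured from the complex of the two partners. Now we set the members side by side, one pair to a line, and start with a group opposite the linker beside a halogen next to it: the barrier in electronic energy above the complex of the two partners at ωB97M-V/def2-TZVP//B3LYP-D3(BJ)/def2-SVP in the gas phase for the 4-methylphenyl member, 21.2 kcal/mol, and that for the 2-chlorophenyl member, 20.3 kcal/mol, are about the same. The next line pairs a substituted ring with a ring that holds nitrogen: the barrier in electronic energy above the complex of the two partners at ωB97M-V/def2-TZVP//B3LYP-D3(BJ)/def2-SVP in the gas phase for the 4-nitrophenyl member, 20.7 kcal/mol, and that for the 3-pyridyl member, 20.8 kcal/mol, are about the same. Both groups in the following pair stand one ring carbon out from the neighbouring position: the barrier in electronic energy above the complex of the two partners at ωB97M-V/def2-TZVP//B3LYP-D3(BJ)/def2-SVP in the gas phase for the 3-methoxyphenyl member, 21.7 kcal/mol, and that for the 3-chlorophenyl member, 20.7 kcal/mol, are about the same. Then we put a fluorine beside the linker next to a bromine opposite it: the barrier in electronic energy above the complex of the two partners at ωB97M-V/def2-TZVP//B3LYP-D3(BJ)/def2-SVP in the gas phase for the 2-fluorophenyl member, 19.8 kcal/mol, and that for the 4-bromophenyl member, 20.7 kcal/mol, are about the same. The remaining line sets a fluorine opposite the linker next to the ring with oxygen and nitrogen: the barrier in electronic energy above the complex of the two partners at ωB97M-V/def2-TZVP//B3LYP-D3(BJ)/def2-SVP in the gas phase for the 4-fluorophenyl member, 20.7 kcal/mol, and that for the oxazol-2-yl member, 20.0 kcal/mol, are about the same. Over the whole series the board now holds a range of 1.9 kcal/mol between the lowest and the highest value of the barrier in electronic energy above the complex of the two partners at ωB97M-V/def2-TZVP//B3LYP-D3(BJ)/def2-SVP in the gas phase in the series.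

Which other quantity goes along with these barriers? We take one at a time, beginning with the reaction energy, group by group as we drew them. With chlorine or fluorine on the neighbouring ring carbon we write down a reaction energy of -53.7 kcal/mol in electronic energy between the minima at the two ends of the path at ωB97M-V/def2-TZVP//B3LYP-D3(BJ)/def2-SVP in the gas phase for the 2-chlorophenyl member and a reaction energy of -54.2 kcal/mol in electronic energy between the minima at the two ends of the path at ωB97M-V/def2-TZVP//B3LYP-D3(BJ)/def2-SVP in the gas phase for the 2-fluorophenyl member. One ring carbon out we write a reaction energy of -51.9 kcal/mol in electronic energy between the minima at the two ends of the path at ωB97M-V/def2-TZVP//B3LYP-D3(BJ)/def2-SVP in the gas phase for the 3-methoxyphenyl member and a reaction energy of -52.6 kcal/mol in electronic energy between the minima at the two ends of the path at ωB97M-V/def2-TZVP//B3LYP-D3(BJ)/def2-SVP in the gas phase for the 3-chlorophenyl member. Opposite the linker, the methyl and nitro rings come to a reaction energy of -52.5 kcal/mol in electronic energy between the minima at the two ends of the path at ωB97M-V/def2-TZVP//B3LYP-D3(BJ)/def2-SVP in the gas phase for the 4-methylphenyl member and a reaction energy of -52.2 kcal/mol in electronic energy between the minima at the two ends of the path at ωB97M-V/def2-TZVP//B3LYP-D3(BJ)/def2-SVP in the gas phase for the 4-nitrophenyl member. The bromine and fluorine rings in that same place come to a reaction energy of -52.7 kcal/mol in electronic energy between the minima at the two ends of the path at ωB97M-V/def2-TZVP//B3LYP-D3(BJ)/def2-SVP in the gas phase for the 4-bromophenyl member and a reaction energy of -52.8 kcal/mol in electronic energy between the minima at the two ends of the path at ωB97M-V/def2-TZVP//B3LYP-D3(BJ)/def2-SVP in the gas phase for the 4-fluorophenyl member. The two rings that hold nitrogen stand at a reaction energy of -52.6 kcal/mol in electronic energy between the minima at the two ends of the path at ωB97M-V/def2-TZVP//B3LYP-D3(BJ)/def2-SVP in the gas phase for the 3-pyridyl member and a reaction energy of -53.9 kcal/mol in electronic energy between the minima at the two ends of the path at ωB97M-V/def2-TZVP//B3LYP-D3(BJ)/def2-SVP in the gas phase for the oxazol-2-yl member.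

Now we turn to the transition state itself. The charges are IAO charges and the bond orders are of Wiberg's kind, in the IAO basis, at B3LYP-D3(BJ)/def2-SVP. The transition state is early in all ten members. What are the lengths of the two new bonds at that point? For the ring with oxygen and nitrogen the calculation finds C9-C7 at 2.22 Å and N6-C3 at 2.36 Å at the transition state of the oxazol-2-yl member. With fluorine beside the linker the optimised structure has C9-C7 at 2.25 Å and N6-C3 at 2.33 Å at the transition state of the 2-fluorophenyl member. With the methyl group opposite the linker we write C9-C7 at 2.23 Å and N6-C3 at 2.34 Å at the transition state of the 4-methylphenyl member.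

Our final quantity is a charge, and we look at N6. Three members go on the board: a charge of -0.08 e on N6 at the transition state of the 4-nitrophenyl member, a charge of -0.09 e on N6 at the transition state of the 3-methoxyphenyl member and a charge of -0.10 e on N6 at the transition state of the oxazol-2-yl member.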